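Question: which bonds change in the step `CC[C@:1]1(c2ccc(F)cc2)[CH2:4][C:6](=O)[O:7]1>>CC[C:1](c1ccc(F)cc1)=[CH2:4].O=[C:6]=[O:7]`, and what does the calculation give for it?

On C1 sit an ethyl group and a para-fluorophenyl group; C4, its neighbour, is a methylene carbon, and C6 carries a carbonyl oxygen. As drawn, from left to right, this step is a loss of carbon dioxide from a beta-lactone ([2+2] cycloreversion to an alkene).

The reactant holds a four-membered ring of three carbons and one oxygen. The ring runs from C1 through C4, C6 and O7 back to C1, and C1 is a stereocentre as drawn. On the product side stand two separate molecules. One is the alkene `[CH2:4]=[C:1](CC)c1ccc(F)cc1`, in which C4 is a terminal methylene end and the stereocentre at C1 is gone. The other is carbon dioxide `O=[C:6]=[O:7]`, made of C6, O7 and the former carbonyl oxygen. Two bonds break: C4-C6 and C1-O7. The step makes no bond between atoms that were apart in the reactant. C4-C1 rises to a double bond, the alkene bond of the product. O7-C6 rises to a double bond, which gives C6 two double bonds to oxygen.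

The geometries come from B3LYP-D3(BJ)/def2-SVP and stay the same at both levels; the energies are electronic, in the gas phase; reaction energies are differences between the separate, relaxed molecules of the two sides. For this step the calculation gives a reaction energy of -8.2 kcal/mol at M06-2X/def2-TZVP and of -6.1 kcal/mol at ωB97M-V/def2-TZVP: a shift of +2.1 kcal/mol. For this class (172 counted steps), the same change of level shifts the reaction energy by +1.9 kcal/mol in the median, by +1.2 kcal/mol to +2.3 kcal/mol in eight of ten; this step is among those counted and lies inside that span. With a further step of this class in hand, add 1.9 kcal/mol to its reaction energy at M06-2X/def2-TZVP to estimate the one at ωB97M-V/def2-TZVP, give or take 0.7 kcal/mol, as far as that span reaches from the median; what the margin covers is the shift's spread among the counted steps, not the error of either level. For this step the rule yields -8.2 kcal/mol plus 1.9 kcal/mol, that is -6.3 kcal/mol, against -6.1 kcal/mol at ωB97M-V/def2-TZVP, a gap of 0.2 kcal/mol, inside the margin.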